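In `C[C@@]1(CO)C[C@:6]2(C)[N:4]=[CH:5][C@H:8]1[N:3]=[N:9]2>>C[C@@]1(CO)C[C:6](C)=[N:4][CH:5]=[CH:8]1.[N:3]#[N:9]`, the reacting carbons are C6, which carries a methyl group, and C8, which carries one hydrogen. As drawn, from left to right, this step is a retro-Diels-Alder loss of dinitrogen from the bicyclic adduct of an azine and an alkene. The other neighbours of C6 are N4, N9 and a methylene group; those of C8 are C5, N3 and a carbon bearing a methyl group and a hydroxymethyl group. That carbon and the methylene group are bonded to each other. The reactant, `C[C@@:6]12C[C@@](C)(CO)[C@@H:8]([CH:5]=[N:4]1)[N:3]=[N:9]2`, has C6 and C8 as bridgeheads, joined by three bridges of two atoms each: the methylene group with its neighbouring carbon, N9 with N3, and N4 with C5. The product side holds two molecules: dinitrogen, `[N:3]#[N:9]`, and a six-membered ring with one nitrogen in it, `C[C:6]1=[N:4][CH:5]=[CH:8][C@](C)(CO)C1`. C6-N9 and N3-C8 break. N9-N3 is a double bond in the reactant and a triple bond in dinitrogen. In the ring, C6-N4 rises to a double bond, C8-C5 rises to a double bond, and C5-N4 drops to a single bond. C6 and C8 each carry a stereo mark in the reactant and none in the product. The energies are electronic, in the gas phase; each reaction energy is taken between the separate, relaxed molecules of the two sides; both levels are run on one set of geometries, from B3LYP-D3(BJ)/def2-SVP. The reaction energy of this step is -39.3 kcal/mol at M06-2X/def2-TZVP, -36.9 kcal/mol at ωB97M-V/def2-TZVP; the shift is +2.4 kcal/mol. In this class, with 538 steps counted, the median shift is +2.1 kcal/mol, with eight of ten between +1.8 kcal/mol and +2.5 kcal/mol; among those counted, this step lies inside that span. For a further step of this class, add 2.1 kcal/mol to the value at M06-2X/def2-TZVP, and the result estimates that step's reaction energy at ωB97M-V/def2-TZVP, give or take 0.4 kcal/mol, as far as that span reaches from the median; the margin is on the shift between the two levels alone, not on how accurate either level is. Applied to this step, the rule turns -39.3 kcal/mol into -37.2 kcal/mol (plus 2.1 kcal/mol); at ωB97M-V/def2-TZVP the calculation gives -36.9 kcal/mol; the two values lie 0.3 kcal/mol apart, inside the margin.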